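The case pairs an azide, `COC[N:3]=[N+:4]=[N-:1]`, with a terminal alkyne, `COB(OC)[C:8]#[CH:7]`. In the azide, N3 carries a methoxymethyl group, N4 is the central nitrogen with the formal positive charge, and N1 is the terminal nitrogen with the formal negative charge. In the alkyne, C8 is bonded to a boron atom that bears two methoxy groups, while C7 carries only a hydrogen. The product, `COC[n:3]1[n:4][n:1][c:8](B(OC)OC)[cH:7]1`, is a triazole ring of five atoms in which the substituted nitrogen N3 is joined to the unsubstituted carbon C7, and the terminal nitrogen N1 to the boron-bearing carbon C8.

The drawn structures fix the bookkeeping. Two bonds form: N3-C7 is a new bond, and N1-C8 is a new bond. The triple bond between the two alkyne carbons is drawn with reduced multiplicity in the product ring, and the three nitrogen atoms stay linked in their original sequence. At the transition state the reacting atoms form a ring of five atoms. What the drawings leave open is quantitative. How high is the barrier? Where on the path does the transition state lie? Where do the atoms of the two new bonds stand at the reactant end of the bond-changing stretch, and where at the product end? Do the bonds change in one stage or in several?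

Two conventions are needed for what comes next. For the energies, barriers are counted from the complex of the two partners; unless something else is named they are given in electronic energy, in the gas phase, at B3LYP-D3(BJ)/def2-SVP. For the electronic descriptors, the charges are IAO charges and the bond orders are of Wiberg's kind, in the IAO basis.

The path is taken from the reactant end, and the quantities to look at there are the two nitrogen-carbon separations across the gap between the partners, with the bond order that each already carries. In the calculation, at 2% of the stretch of the path in which the bonds change the electronic energy at B3LYP-D3(BJ)/def2-SVP in the gas phase is 10.8 kcal/mol above the complex of the two partners, with N3-C7 at 2.40 Å (bond order 0.09), N1-C8 at 2.66 Å (0.05).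

The next matter is the position of the saddle point within this stretch. On the computed path, the transition state lies at 32% of the stretch of the path in which the bonds change, and judged by how far the bond changes have come, the transition state is early. The height at that point comes out as a 17.7 kcal/mol barrier in electronic energy above the complex of the two partners at B3LYP-D3(BJ)/def2-SVP in the gas phase. A single-point evaluation on the same geometries yields a 21.4 kcal/mol barrier in electronic energy above the complex of the two partners at ωB97M-V/def2-TZVP//B3LYP-D3(BJ)/def2-SVP in the gas phase.

The question of staging can be put to the bond orders along the whole path. By that measure, along the path the bonds change in one stage. The midpoints of the two new bonds are located individually: N3-C7 is half changed at 50% of the stretch of the path in which the bonds change, and N1-C8 is half changed at 60% of that stretch. Nothing beyond these two positions is claimed about the relation between the two bonds.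

What remains is the product end, where the ring is closed and the same two separations and bond orders are to be inspected once again, alongside the energy relative to the starting complex. There, at 100% of the stretch of the path in which the bonds change the electronic energy at B3LYP-D3(BJ)/def2-SVP in the gas phase is 47.7 kcal/mol below the complex of the two partners, with N3-C7 at 1.40 Å (bond order 1.21), N1-C8 at 1.42 Å (1.24).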